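The bonds to be made and broken are named by the atom labels of the reaction as drawn: `C[S@:4]([CH2:5][CH3:2])=[N:8]S(=O)(=O)C1CCC1>>[CH2:2]=[CH2:5].C[S:4][NH:8]S(=O)(=O)C1CCC1`. The step drawn here, read from left to right, is a syn elimination of a sulfilimine over five centres, the nitrogen taking the beta hydrogen, giving an alkene and a sulfenamide. H2 passes from C2 to N8: H2-N8 forms and H2-C2 breaks. C5-S4 also breaks, and C2-C5 rises to a double bond. The reactant is a sulfilimine whose sulfur, S4, carries three partners: a methyl group, an ethyl group and the nitrogen N8; the drawing gives S4 a defined configuration. In the ethyl group, C5 is the methylene carbon bonded to S4, and C2 is the methyl end that bears H2. N8 is drawn double-bonded to S4 and single-bonded to a sulfonyl sulfur, which carries a cyclobutane ring, a four-membered ring joined through one of its carbons. One product is ethene, `[CH2:2]=[CH2:5]`, whose two carbons are C2 and C5. The other is the sulfenamide `C[S:4][NH:8]S(=O)(=O)C1CCC1`, in which S4 is bonded to a methyl group and by a single bond to N8, and N8 bears the former H2 and the sulfonyl group. Nothing was optimised in a solvent model: the gas-phase geometries are kept, and the energy in such a model is computed on them as they are; the barriers told here are electronic energies, all at B3LYP-D3(BJ)/def2-SVP; as its zero a barrier has the reactant at its lowest located minimum. This step's barrier stands at 25.1 kcal/mol in the gas phase and at 26.5 kcal/mol in a conductor-like polarizable continuum model of acetonitrile; the shift with the change of medium is +1.4 kcal/mol. With 75 steps of this class counted, eight of ten shifts lie from +1.2 kcal/mol to +4.6 kcal/mol, around a median of +3.2 kcal/mol; this step, itself counted, lies within that span. For a further step that belongs to this class, add 3.2 kcal/mol to its barrier in the gas phase to estimate the one in the conductor-like model of acetonitrile; the margin on that is 2.0 kcal/mol (so far does the span reach from its median); such a margin leaves the continuum model's own error aside; with 2.0 kcal/mol of margin on 3.2 kcal/mol, eight cases of ten share the sign of the shift, while its size runs from +1.2 kcal/mol to +4.6 kcal/mol. For the step at hand, 25.1 kcal/mol plus 3.2 kcal/mol gives 28.3 kcal/mol, and the calculation in the conductor-like model of acetonitrile has 26.5 kcal/mol, and that leaves 1.8 kcal/mol, inside the margin; with nothing added the gap would be 1.4 kcal/mol: on this step the rule does worse than leaving the barrier as it is. This step's gas-phase barrier is better taken from ωB97M-V/def2-TZVP, which on the same geometries gives 34.1 kcal/mol.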